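`C/[CH:7]=[CH:1]\Cl.Clc1ccc([C:10](=[O:3])[O:4][OH:8])cc1>>C[C@@H:7]1[C@H:1](Cl)[O:8]1.Clc1ccc([C:10]([OH:3])=[O:4])cc1`

`C/[CH:7]=[CH:1]\OC(F)(F)F.Clc1ccc([C:10](=[O:3])[O:4][OH:8])cc1>>C[C@H:7]1[C@@H:1](OC(F)(F)F)[O:8]1.Clc1ccc([C:10]([OH:3])=[O:4])cc1`

The pair shown is made of two reactions of a single class: each time, from left to right as drawn, an epoxidation of an alkene by a peracid (the Prilezhaev reaction).

Both reactions start from the same peracid, a benzene ring with a chlorine at one end and the peroxy acid group at the opposite end, and both end in the same carboxylic acid. Beside the peracid, each left-hand side holds an alkene with its double bond between C7 and C1 and a methyl group on C7. Beside the carboxylic acid, each right-hand side holds an epoxide, a ring of three atoms: two carbons and one oxygen. The bond changes are the same in the chloro member and the trifluoromethoxy member. Three bonds are new on the right-hand side: C7-O8, C1-O8 and H8-O3. Two are gone: O8-H8 and O8-O4. C7-C1 drops to a single bond, O4-C10 rises to a double bond, and C10-O3 drops to a single bond. The one group that is changed hangs on C1: in the chloro member it is a chlorine atom, and in the trifluoromethoxy member it is an oxygen carrying a carbon with three fluorines. On both sides of each reaction this group sits directly on C1, an atom whose bonds change: on an alkene carbon at the left, and on a ring carbon bonded to O8 at the right.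

Structures are not part of the comparison: reactants and products are those optimised at B3LYP-D3(BJ)/def2-SVP for both levels; only the level changes; the reaction energies stay electronic and in the gas phase; reaction energies are ranked with their signs, the more negative being the lower, and not ranked at 1.0 kcal/mol or less apart; either member's reaction energy is a difference between the separate, relaxed molecules of the two sides: right-hand side less left-hand side.

At B3LYP/def2-SVP, -50.0 kcal/mol is computed as the reaction energy of the chloro member, -52.0 kcal/mol as that of the trifluoromethoxy member; the trifluoromethoxy member's reaction energy is the lower of the two, by 2.0 kcal/mol.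

At B3LYP-D3(BJ)/def2-SVP the reaction energy of the chloro member is -49.9 kcal/mol and that of the trifluoromethoxy member -51.9 kcal/mol; the trifluoromethoxy member's reaction energy is the lower of the two, by 2.0 kcal/mol.

On paper, the trifluoromethoxy member's reaction forwards and the chloro member's backwards add up to an exchange, whose energy is the trifluoromethoxy member's reaction energy less the chloro member's.

From B3LYP/def2-SVP to B3LYP-D3(BJ)/def2-SVP, +0.1 kcal/mol is the shift of the chloro member's reaction energy and +0.1 kcal/mol that of the trifluoromethoxy member's; the difference is -2.0 kcal/mol both times: unchanged to the tenth.

For this class the count runs over 756 pairs, which draw on 492 reactions: the median sizes are 0.1 kcal/mol for the shift of a reaction energy and 0.1 kcal/mol for the change of a difference; in eight pairs out of ten the change stays at 0.2 kcal/mol or less; ranking is possible at B3LYP/def2-SVP for 426 pairs: at B3LYP-D3(BJ)/def2-SVP the ranking comes out the same in 410, opposite in none, too close to call in 16; the pairs counted for the class include this pair.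

For one more pair from the class, take the difference as it stands at B3LYP/def2-SVP and use that value at B3LYP-D3(BJ)/def2-SVP: eight pairs out of ten stay within 0.2 kcal/mol; the ranking is kept in 410 of 426 ranked pairs; for a single reaction energy the median shift, 0.1 kcal/mol, is not above the 0.1 kcal/mol by which a difference changes; whether either level is right in itself, these counts do not say.

In this pair the difference is the same to the tenth at both settings, within the rule's 0.2 kcal/mol; the trifluoromethoxy member stays the lower member, at B3LYP/def2-SVP and at B3LYP-D3(BJ)/def2-SVP.

How often such an estimate holds was counted on some computed cases of the class; for further cases it may hold less often.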